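Two bonds have to be made in `C[C:2]([CH:6]=[CH2:9])=[CH2:3].C[C:1](C)=[CH:7]C(=O)C(F)(F)F>>C[C:2]1=[CH:6][CH2:9][C:1](C)(C)[C@@H:7](C(=O)C(F)(F)F)[CH2:3]1`: C9-C1 and C3-C7. What has to go? Nothing is cut outright: C9-C6, C2-C3 and C1-C7 each drop to a single bond, and C6-C2 rises to a double bond. The step drawn here, read from left to right, is a Diels-Alder reaction. Look at the ends you are joining. C1 carries two methyl groups, C7 carries the trifluoroacetyl group, and in the product C2 keeps its methyl group on a ring of six carbons.

You need structures to work on, and here there is one set: the saddle point and the minima on both sides were optimised at B3LYP-D3(BJ)/def2-SVP in gas phase. At that saddle point the reacting atoms form a ring of six atoms, in an endo shape with the trifluoroacetyl group as reference group, and s-cis. Every other level you meet today is a single point on those structures. So two questions stay open. How high is the barrier at each level? And how far does that number differ from one level to the next?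

Energies are given in electronic energy at B3LYP-D3(BJ)/def2-SVP in the gas phase and a barrier is counted from the separated molecules, unless something else is named. Start with the level of the structures themselves, where the calculation gives a barrier of 11.4 kcal/mol in electronic energy above the separated molecules at B3LYP-D3(BJ)/def2-SVP in the gas phase. What about the step as a whole? There you have a reaction energy that comes to -40.4 kcal/mol in electronic energy between the separate, relaxed molecules of the two sides at B3LYP-D3(BJ)/def2-SVP in the gas phase.

Now take the other levels one after another. What does B3LYP/6-31G(d) make of these structures? It gives a barrier of 23.9 kcal/mol in electronic energy above the separated molecules at B3LYP/6-31G(d)//B3LYP-D3(BJ)/def2-SVP in the gas phase. For the whole step you find a reaction energy that comes to -29.4 kcal/mol in electronic energy between the separate, relaxed molecules of the two sides at B3LYP/6-31G(d)//B3LYP-D3(BJ)/def2-SVP in the gas phase. From B3LYP-D3(BJ)/def2-SVP to B3LYP/6-31G(d)//B3LYP-D3(BJ)/def2-SVP the barrier, counted from the separated molecules, rises by 12.5 kcal/mol; both barriers are in electronic energy in the gas phase.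

Next, B3LYP-D3(BJ)/6-31G(d). On the same structures you get a barrier of 11.2 kcal/mol in electronic energy above the separated molecules at B3LYP-D3(BJ)/6-31G(d)//B3LYP-D3(BJ)/def2-SVP in the gas phase. Its counterpart for the whole step is a reaction energy that comes to -40.2 kcal/mol in electronic energy between the separate, relaxed molecules of the two sides at B3LYP-D3(BJ)/6-31G(d)//B3LYP-D3(BJ)/def2-SVP in the gas phase. From B3LYP-D3(BJ)/def2-SVP to B3LYP-D3(BJ)/6-31G(d)//B3LYP-D3(BJ)/def2-SVP the barrier, counted from the separated molecules, moves by 0.2 kcal/mol: the two values count as about the same; both barriers are in electronic energy in the gas phase.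

And ωB97X-D/def2-SVP? Here you read a barrier of 15.2 kcal/mol in electronic energy above the separated molecules at ωB97X-D/def2-SVP//B3LYP-D3(BJ)/def2-SVP in the gas phase. Beside it stands a reaction energy that comes to -48.9 kcal/mol in electronic energy between the separate, relaxed molecules of the two sides at ωB97X-D/def2-SVP//B3LYP-D3(BJ)/def2-SVP in the gas phase. From B3LYP-D3(BJ)/def2-SVP to ωB97X-D/def2-SVP//B3LYP-D3(BJ)/def2-SVP the barrier, counted from the separated molecules, rises by 3.8 kcal/mol; both barriers are in electronic energy in the gas phase.

One basis set remains, in ωB97X-D/6-311+G(d,p). On those geometries you find a barrier of 18.0 kcal/mol in electronic energy above the separated molecules at ωB97X-D/6-311+G(d,p)//B3LYP-D3(BJ)/def2-SVP in the gas phase. With it goes a reaction energy that comes to -43.2 kcal/mol in electronic energy between the separate, relaxed molecules of the two sides at ωB97X-D/6-311+G(d,p)//B3LYP-D3(BJ)/def2-SVP in the gas phase. From B3LYP-D3(BJ)/def2-SVP to ωB97X-D/6-311+G(d,p)//B3LYP-D3(BJ)/def2-SVP the barrier, counted from the separated molecules, rises by 6.6 kcal/mol; both barriers are in electronic energy in the gas phase.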